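`CCC1(CC)CC[C:7](=[O+:5][O-:2])CC1`

C7-O2 has to be made in `CCC1(CC)CC[C:7](=[O+:5][O-:2])CC1>>CCC1(CC)CC[C:7]2(CC1)[O:5][O:2]2`, and no bond has to be broken. The step drawn here, read from left to right, is a closure of a carbonyl oxide to a dioxirane. The reactant is built on a six-membered carbocycle with two ethyl groups on one ring carbon. The ring carbon opposite that one is C7, which carries a double bond to O5 outside the ring. O5 bears a formal positive charge and a single bond to the terminal oxygen O2, which bears a formal negative charge. C7 has three bonded partners: two ring methylene carbons and O5. O2 has O5 as its one partner. On the product side, C7-O2 is the new bond and closes a ring through C7, O5 and O2. C7-O5 drops to a single bond. C7 has four bonded partners in the product: the same two methylene carbons, O5 and O2. The new ring of the product is three-membered and shares one carbon with the six-membered ring, a spiro arrangement. The product carries no formal charge on any atom. C7, O5 and O2 bear no hydrogen on either side. Reaction energies are differences between the reactant and the product, each at its lowest located minimum; electronic energies in the gas phase are used throughout; one set of geometries, optimised at B3LYP-D3(BJ)/def2-SVP, serves both levels. This step's reaction energy reads -20.4 kcal/mol at B3LYP-D3(BJ)/def2-SVP and -24.8 kcal/mol at ωB97M-V/def2-TZVP; the shift is -4.4 kcal/mol. Among the 32 steps counted for this class, the shift has its median at -4.6 kcal/mol; -5.9 kcal/mol to -3.8 kcal/mol holds eight of ten; not among those counted, this step lies inside that span. On a further step of the class, its reaction energy at B3LYP-D3(BJ)/def2-SVP less 4.6 kcal/mol stands for the one at ωB97M-V/def2-TZVP, allowing 1.3 kcal/mol (how far that span reaches from its median); what the margin covers is the shift's spread among the counted steps, not the error of either level. For this step the rule yields -20.4 kcal/mol less 4.6 kcal/mol, that is -25.0 kcal/mol; at ωB97M-V/def2-TZVP the calculation gives -24.8 kcal/mol; the difference, 0.2 kcal/mol, is inside the margin; taken over unchanged, the value at B3LYP-D3(BJ)/def2-SVP would lie 4.4 kcal/mol from the one at ωB97M-V/def2-TZVP.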